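In `C[C@H:7]1[CH:9]=[C:6](c2cccc([N+](=O)[O-])c2)[CH2:3][C:5]1=[O:4]>>C/[CH:7]=[CH:9]/[C:6](c1cccc([N+](=O)[O-])c1)=[CH2:3].[C-:5]#[O+:4]` two bonds have to be broken, C7-C5 and C3-C5, and no bond forms between atoms that were apart. As drawn, from left to right, this step is a cheletropic loss of carbon monoxide from a cyclic ketone to a diene.

The reactant `C[C@H:7]1[CH:9]=[C:6](c2cccc([N+](=O)[O-])c2)[CH2:3][C:5]1=[O:4]` is a cyclic ketone with a five-membered ring and one carbon-carbon double bond in that ring. Its ring runs from the carbonyl carbon C5 to C7, on to C9 and C6, then to C3 and back to C5. Both bonds that break end at C5, and this carbon departs with O4 as carbon monoxide, `[C-:5]#[O+:4]`. C5-O4 rises to a triple bond, as the product is drawn. The four remaining ring carbons, C7, C9, C6 and C3, stay linked in that sequence and make up the carbon chain of the diene `[CH2:3]=[C:6](/[CH:9]=[CH:7]/C)c1cccc([N+](=O)[O-])c1`. Along this chain the drawn bonds change places: C7-C9 rises to a double bond, C6-C3 rises to a double bond, and C9-C6 drops to a single bond.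

The groups on these atoms stay where they are through the step. C5 bears nothing beyond O4 and its two ring neighbours. The two carbons that part from C5 differ in what they carry. C7 bears a methyl group and one hydrogen and is a stereocentre as drawn, whereas C3 is a methylene carbon with two hydrogens. C9 bears one hydrogen and stands between C7 and C6. C6 bears the aryl group, a phenyl ring with a nitro group in the meta position relative to C6, and it is bonded to C3 on its other side. In the diene, C3 is the terminal methylene carbon and C6 is the alkene carbon that bears the aryl group. C7 is the alkene carbon that bears the methyl group, and the methyl group and C6 are drawn trans across C7-C9.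

How far a bond has come means the share that it has made of its change in Wiberg bond order between the path's two ends; energies are electronic, at B3LYP-D3(BJ)/def2-SVP, in the gas phase, counted from the minimum at the reactant end of the path. This step's barrier is 52.6 kcal/mol and its reaction energy +28.9 kcal/mol. The saddle point in numbers: C7-C5 2.19 Å (bond order 0.36) and C3-C5 2.05 Å (bond order 0.45). On the mean the two breaking bonds have come 58% of their way at the saddle point; the 333 steps of its class computed alike show a median of 58%, eight of ten between 56% and 60%: this step lies inside that span. Up to a reaction energy of +28.4 kcal/mol, their median, these steps make up the less uphill half, with saddle points at a median of 57%; the other half at 58%: within a point of each other: in this class the two halves do not part; this step is of the more uphill half. Beside two other classes computed alike, from the most downhill on, each with its median reaction energy and the median of how far the bonds have come at its saddle points: 258 steps of the kind a 1,3-dipolar cycloaddition of an azomethine ylide to an alkene: -43.0 kcal/mol, 27%; 434 steps of the kind a 1,3-dipolar cycloaddition of an azide to an alkene: -21.0 kcal/mol, 35%; this step's own class, 333 steps: +28.4 kcal/mol, 58%. Eight of ten or more of the steps of this step's class keep within 2 points of its median; allow for as much on a next step of the class. This step's reaction energy is better taken from ωB97M-V/def2-TZVP, which on the same geometries gives +24.0 kcal/mol. At ωB97M-V/def2-TZVP the median reaction energy for this step's class would be about +24 kcal/mol in place of +28.4 kcal/mol. At ωB97M-V/def2-TZVP the median reaction energy for the 1,3-dipolar cycloaddition of an azomethine ylide to an alkene would be about -52 kcal/mol in place of -43.0 kcal/mol.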